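A: Take `C/[CH:6]=[C:3](\N)C[C:13](=O)[OH:11]>>C[CH:6]([OH:11])[C:3]1(N)C[C:13]1=O` as the first reaction and `C[CH:2](C)[O:7][N:1]=[C:5](N)N>>C[C-:2](C)/[O+:7]=[N:1]\[CH:5](N)N` as the second reaction.

B: What order do the barriers take, in electronic energy and in free energy, for the amino acid that closes to a cyclopropanone and the isopropoxy compound whose hydrogen passes from one carbon to another?

A: Begin with the structures. The first reaction starts from a chain of five carbons. At one end stands a methyl group, at the other a carboxylic acid group. The amino group sits on C3, and C3 carries a double bond to C6.

B: Walk me from C3 to the acid carbon, C13.

A: One methylene group lies between C3 and C13. C13 bears a doubly bound oxygen and the hydroxyl oxygen O11. The methyl group hangs on C6, and C6 also carries one hydrogen.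

B: Now the bonds around O11.

A: C13-O11 breaks and C6-O11 forms. O11 leaves the acid carbon and ends on C6 as a hydroxyl group. C13-C3 forms in the same step, and C3-C6 drops to a single bond. That makes two bonds that form and one that breaks, with one double bond turned into a single bond.

B: Look at the ring that C13-C3 closes.

A: It is a ring of three carbons: C3, the methylene carbon and C13. C13 keeps its doubly bound oxygen. The product is a cyclopropanone. C3 keeps the amino group and now also bears the side chain through C6, and C6 carries the methyl group and the new hydroxyl group. The acid group is gone, and the carbon-carbon double bond with it.

B: The isopropyl group on O7 next.

A: The second reaction starts from that isopropyl group. Its central carbon is C2, which bears two methyl groups and H2. O7 joins C2 to N1. N1 carries a double bond to C5, and C5 bears two amino groups.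

B: Follow H2 away from C2.

A: C2-H2 breaks and C5-H2 forms. H2 crosses from C2 to C5, the far end of the chain C2, O7, N1, C5. C5-N1 drops to a single bond. C5 now bears the former H2, N1 and both amino groups, which stay in place.

B: The drawing puts charges on C2 and O7.

A: It does: C2 bears a formal minus charge and O7 a formal plus charge. A double bond now joins that oxygen to the nitrogen. C2 keeps both methyl groups. The drawing shows no ring on either side.

B: Set the carboxylic acid group beside the isopropyl group.

A: The first reaction builds a ring and moves an oxygen from one carbon to another. The second reaction builds no ring, and the atom that moves is a hydrogen. Both drawings bear amino groups: one in the first reaction, two in the second reaction. The first product is drawn without charges, and the second product with two formal charges of opposite sign. In the amino acid the hydrogens sit on the methyl group, on C6, on the methylene group, on the amino group and on O11, and each stays on its atom. In the isopropoxy compound the hydrogens sit on the two methyl groups, on the amino groups and on C2, and H2 alone changes its atom. Read side by side, in the second reaction a hydrogen is among the atoms whose bonds form or break, in the first reaction none is; both start from one molecule and end as one; the two are paired because their electronic barriers lie within 5.0 kcal/mol, their heavy atoms within three, they share no molecule and are not of one class.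

A: The level is ωB97M-V/def2-TZVP on geometries from B3LYP-D3(BJ)/def2-SVP in the gas phase throughout; each barrier is counted from the minimum at the reactant end of the path. Temperature 298.15 K; zero-point and thermal terms from a frequency calculation at B3LYP-D3(BJ)/def2-SVP. The first reaction's barrier in kcal/mol: electronic energy 87.5; with zero-point energy 85.8; enthalpy 85.1; free energy (harmonic, 1 atm) 88.2; free energy (low modes after Grimme, 1 M) 87.2. From electronic energy to free energy, the second reaction's barrier in kcal/mol reads 85.8 (electronic energy), 81.8 (zero-point energy added), 81.5 (enthalpy), 82.7 (free energy, harmonic, 1 atm), 82.1 (free energy, low modes after Grimme, 1 M). A move of the standard state from 1 atm to 1 M changes neither free-energy barrier: one species goes in and one saddle point comes out in each reaction. Apart from the standard state, the last step moves the first reaction's barrier by about -1.1 and the second's by about -0.6 kcal/mol: the low modes' treatment after Grimme.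

A: The first reaction's barrier is the higher in both: by 1.7 kcal/mol in electronic energy and by 5.1 kcal/mol in free energy (low modes after Grimme, 1 M), a gap wider by 3.4 kcal/mol. Step by step, the first reaction's barrier less the second's changes by +2.3 with zero-point energy, by -0.4 on the way to enthalpy, by +1.9 on the way to free energy and by -0.4 kcal/mol in the last step; a plus raises the first reaction's barrier against the second's. No other step moves the gap as far as zero-point energy does; that step leads in 74 of every 100 pairs of this kind (a hydrogen at the changing bonds in one reaction alone; both from one molecule to one) chosen as this one is, computed alike, in which one step leads at all. With zero-point energy the second reaction's barrier changes by -4.0 and the first reaction's by -1.7 kcal/mol: the lower step is the second reaction's.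

B: C2-H2 sits on the isopropyl group, at the carbon bound to O7.

A: As drawn, the first reaction starts with nine bonds to hydrogen, the second with eleven. The first reaction has nine modes above 2,500 cm-1 in the reactant and nine at the saddle point; the second has eleven and ten; in both the first count equals the number of bonds to hydrogen atoms; the second reaction has one such mode fewer at its saddle point and one bond to hydrogen that breaks, C2-H2; the first reaction has none fewer and none that breaks. The modes above 2,500 cm-1 move the first reaction's barrier by -0.1 and the second's by -4.6 kcal/mol: the second reaction's part is the lower; all other modes together move the first's by -1.6 and the second's by +0.6 kcal/mol. As in 79 of 100 pairs of this kind, the reaction with a hydrogen among the atoms whose bonds form or break has the lower zero-point step; this share is counted over all pairs of the kind, and asks only which zero-point step is the lower. In the second reaction one stretch of a bond to hydrogen, a mode above 2,500 cm-1, is there in the reactant and not at the saddle point: that of the bond that breaks; its zero-point energy comes off the barrier; of the gap of 4.5 kcal/mol that the modes above 2,500 cm-1 put between the two zero-point steps, all other modes together close 2.2 kcal/mol again.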